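At the reactant end of the path no bond has started to change, and the reaction as drawn is `[CH:6]#[N+:9][S-:5].c1coc([C:2]2=[CH:4]CCC2)n1>>c1coc([C@@:2]23CCC[C@@H:4]2[S:5][N:9]=[CH:6]3)n1`.

The partner on the left, `[CH:6]#[N+:9][S-:5]`, is a chain of three heavy atoms. C6 carries a hydrogen and a triple bond to N9, N9 bears the positive charge, and S5, bonded to N9 alone, bears the negative charge. The other partner, `[CH:4]1=[C:2](c2ncco2)CCC1`, holds a five-membered carbon ring with an oxazole ring as its substituent. The double bond of the carbon ring is C2-C4; the oxazole ring stands on C2, and C4 carries a hydrogen.

The step drawn here, read from left to right, is a 1,3-dipolar cycloaddition of a nitrile sulfide to an alkene.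

Reading the two sides against each other gives the bonds that change. Two bonds form: C6-C2 and S5-C4. C2-C4 drops to a single bond, and C6-N9 goes from a triple bond as drawn to a double bond. N9 keeps its bond to S5, and the atoms C6, N9, S5, C4 and C2 make up the new ring. On the right, C2 holds the oxazole ring, C6, C4 and a ring methylene group, while C4 holds S5, C2, a ring methylene group and its hydrogen. Open are the place of the transition state on the path and its height.

For all that comes, barriers are counted from the complex of the two partners; unless something else is named they are given in electronic energy, in the gas phase, at B3LYP-D3(BJ)/def2-SVP. Likewise, by bond order is meant the Wiberg bond order in the IAO basis, by charge the IAO charge.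

Where do C6 and C2, and S5 and C4, stand near the start of the stretch in which the bonds change? 1% into the stretch of the path in which the bonds change, the electronic energy at B3LYP-D3(BJ)/def2-SVP in the gas phase stands at 7.0 kcal/mol above the complex of the two partners; C6-C2 is 2.66 Å long (bond order 0.04), S5-C4 is 2.96 Å long (0.07).

Where on the path does the transition state lie? The transition state lies at 33% of the stretch of the path in which the bonds change. Judged by how far the bond changes have come, the transition state is early.

How high is the transition state? The saddle point stands at a barrier of 13.1 kcal/mol in electronic energy above the complex of the two partners at B3LYP-D3(BJ)/def2-SVP in the gas phase. Beside it stands a barrier of 14.6 kcal/mol in electronic energy above the complex of the two partners at ωB97M-V/def2-TZVP//B3LYP-D3(BJ)/def2-SVP in the gas phase. The path has a single stage.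

What do C6-C2 and S5-C4 look like near the close of that stretch? 97% into the stretch of the path in which the bonds change, the electronic energy at B3LYP-D3(BJ)/def2-SVP in the gas phase stands at 22.2 kcal/mol below the complex of the two partners; C6-C2 is 1.55 Å long (bond order 0.93), S5-C4 is 2.12 Å long (0.87). At 97% of that stretch the path is not yet at its end: the energy there lies 10.9 kcal/mol above the minimum at the product end of the path. The calculation gives a -33.1 kcal/mol reaction energy in electronic energy between the minima at the two ends of the path at B3LYP-D3(BJ)/def2-SVP in the gas phase. On the same geometries the more reliable ωB97M-V/def2-TZVP gives this step a reaction energy of -43.6 kcal/mol.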